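All four paths start from the same two molecules, the dipole `C/[CH:3]=[N+:6](/C)[O-:8]` and the alkene `C[C:1](C)=[CH:4]OC(F)(F)F`. In the dipole, C3 bears a methyl group and a hydrogen and is doubly bonded to N6. N6 carries a positive formal charge, a methyl group and the negatively charged O8. In the alkene, the double bond C1-C4 joins C1, which bears two methyl groups, to C4, which bears a hydrogen and the trifluoromethoxy group. Each path links C3 and O8 to the two alkene carbons, and the product holds a ring of five atoms: C3, N6, O8, C1 and C4. On every path, C3-N6 and C1-C4 drop to a single bond.

The fork has two parts. The first is the connection, and it sets the name of the path. In the exo path with the trifluoromethoxy-bearing carbon at carbon, `C/[CH:3]=[N+:6](/C)[O-:8].C[C:1](C)=[CH:4]OC(F)(F)F>>C[C@@H:3]1[N:6](C)[O:8][C:1](C)(C)[C@@H:4]1OC(F)(F)F`, C3-C4 and O8-C1 form, and C4 ends up joined to C3. In the endo path with the trifluoromethoxy-bearing carbon at oxygen, `C/[CH:3]=[N+:6](/C)[O-:8].C[C:1](C)=[CH:4]OC(F)(F)F>>C[C@@H:3]1[N:6](C)[O:8][C@@H:4](OC(F)(F)F)[C:1]1(C)C`, C3-C1 and O8-C4 form, and C4 ends up joined to O8. The second part is the shape of the transition state, endo or exo, which gives each connection two paths. The endo path at carbon ends in `C[C@H:3]1[C@H:4](OC(F)(F)F)[C:1](C)(C)[O:8][N:6]1C` and the exo path at oxygen in `C[C@@H:3]1[N:6](C)[O:8][C@H:4](OC(F)(F)F)[C:1]1(C)C`, each with the opposite configuration at C4 to its partner path. Three things are open. How far have the new bonds come at each transition state? How high is each barrier? What separates the paths once the barriers are known?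

By bond order is meant the Wiberg bond order in the IAO basis, at B3LYP-D3(BJ)/def2-SVP. Starting with the connection at carbon, C3-C4 has made 39% of its change in bond order at the transition state of the exo trifluoromethoxy-bearing carbon at carbon path, while O8-C1 has made 37% of its change in bond order. The endo partner comes next: C3-C4 has made 41% of its change in bond order at the transition state of the endo trifluoromethoxy-bearing carbon at carbon path, while O8-C1 has made 35% of its change in bond order. At oxygen, the bonds being made are C3-C1 and O8-C4: C3-C1 has made 40% of its change in bond order at the transition state of the endo trifluoromethoxy-bearing carbon at oxygen path, while O8-C4 has made 35% of its change in bond order. For the exo partner, C3-C1 has made 42% of its change in bond order at the transition state of the exo trifluoromethoxy-bearing carbon at oxygen path, while O8-C4 has made 35% of its change in bond order.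

The heights of these four saddle points share one zero, the two separated starting molecules. What follows is electronic energy at ωB97M-V/def2-TZVP on geometries from B3LYP-D3(BJ)/def2-SVP in the gas phase, with each barrier counted from the separated molecules, wherever nothing else is named. In rising order of the barrier in electronic energy above the separated molecules at ωB97M-V/def2-TZVP//B3LYP-D3(BJ)/def2-SVP in the gas phase: the endo trifluoromethoxy-bearing carbon at carbon path, 15.5 kcal/mol; the exo trifluoromethoxy-bearing carbon at carbon path, 17.7 kcal/mol; the exo trifluoromethoxy-bearing carbon at oxygen path, 20.1 kcal/mol; the endo trifluoromethoxy-bearing carbon at oxygen path, 21.5 kcal/mol. The four paths span a range of 6.0 kcal/mol between the lowest and the highest value of the barrier in electronic energy above the separated molecules at ωB97M-V/def2-TZVP//B3LYP-D3(BJ)/def2-SVP in the gas phase in the series.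

The two paths at carbon differ in shape alone: the barrier in electronic energy above the separated molecules at ωB97M-V/def2-TZVP//B3LYP-D3(BJ)/def2-SVP in the gas phase of the exo trifluoromethoxy-bearing carbon at carbon path lies 2.2 kcal/mol above that of the endo trifluoromethoxy-bearing carbon at carbon path. For that pair, the endo trifluoromethoxy-bearing carbon at carbon path is favoured over the exo trifluoromethoxy-bearing carbon at carbon path, of the paths computed. Set beside the endo path at oxygen, the barrier in electronic energy above the separated molecules at ωB97M-V/def2-TZVP//B3LYP-D3(BJ)/def2-SVP in the gas phase of the endo trifluoromethoxy-bearing carbon at carbon path lies 6.0 kcal/mol below that of the endo trifluoromethoxy-bearing carbon at oxygen path. Set beside the exo path at oxygen, the barrier in electronic energy above the separated molecules at ωB97M-V/def2-TZVP//B3LYP-D3(BJ)/def2-SVP in the gas phase of the endo trifluoromethoxy-bearing carbon at carbon path lies 4.6 kcal/mol below that of the exo trifluoromethoxy-bearing carbon at oxygen path.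

Where on the way from the starting molecules to the ring do these saddle points stand? The transition state is early in all four paths. How evenly do the two new bonds form at each of them? The paths at carbon show a synchronicity of 0.97 at the transition state of the exo trifluoromethoxy-bearing carbon at carbon path and a synchronicity of 0.92 at the transition state of the endo trifluoromethoxy-bearing carbon at carbon path. The paths at oxygen show a synchronicity of 0.94 at the transition state of the endo trifluoromethoxy-bearing carbon at oxygen path and a synchronicity of 0.90 at the transition state of the exo trifluoromethoxy-bearing carbon at oxygen path. For the exo connection at carbon, at the transition state of the exo trifluoromethoxy-bearing carbon at carbon path, C3-C4 and O8-C1 are about equally far along.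

What remains is the energy between the starting molecules and each finished ring. In rising order of the reaction energy in electronic energy between the separate, relaxed molecules of the two sides at ωB97M-V/def2-TZVP//B3LYP-D3(BJ)/def2-SVP in the gas phase: the endo trifluoromethoxy-bearing carbon at oxygen path, -37.5 kcal/mol; the exo trifluoromethoxy-bearing carbon at oxygen path, -36.2 kcal/mol, and the endo trifluoromethoxy-bearing carbon at carbon path, -36.1 kcal/mol, and the exo trifluoromethoxy-bearing carbon at carbon path, -35.3 kcal/mol, about the same.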